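Which bonds have to be made and broken in `FC(F)(F)[C:6]([CH:4]=[C:5]=[O:10])=[O:1].C1C[C:3](=[O:2])C1>>FC(F)(F)[C:6]1=[CH:4][C:5](=[O:10])[O:2][C:3]2(CCC2)[O:1]1`? As drawn, from left to right, this step is a [4+2] cycloaddition of an alpha-oxoketene with a carbonyl compound to a 1,3-dioxin-4-one. You make two bonds, O1-C3 and C5-O2, and you break none outright. What are the molecules? On the left stands the ketene `[O:10]=[C:5]=[CH:4][C:6](=[O:1])C(F)(F)F`, whose chain runs from the ketene oxygen O10 through C5 and C4 to the ketone carbon C6, which holds O1 and the trifluoromethyl group. Its partner is cyclobutanone, `[O:2]=[C:3]1CCC1`, a four-membered ring with one ketone group. The carbonyl carbon there is C3, and its oxygen is O2. What happens to the double bonds? C3-O2 and O1-C6 each drop to a single bond. C4-C5 drops to a single bond as well, while C6-C4 rises to a double bond. On the right stands `[O:10]=[C:5]1[CH:4]=[C:6](C(F)(F)F)[O:1][C:3]2(CCC2)[O:2]1`, with a six-membered ring that holds two oxygens and shares one carbon with a four-membered ring. Walk the six-membered ring and you meet C6, C4, C5, O2, C3 and O1. What sits at the reacting atoms? C3 carries O1, O2 and the two methylene carbons of the four-membered ring. C5 carries O2, C4 and the carbonyl oxygen O10. C4 carries one hydrogen, and C6 carries the trifluoromethyl group. Each reaction energy is taken between the separate, relaxed molecules of the two sides; both levels are run on one set of geometries, from B3LYP-D3(BJ)/def2-SVP; all energies are electronic energies in the gas phase. For this step the calculation gives a reaction energy of -29.9 kcal/mol at B3LYP-D3(BJ)/def2-SVP and of -22.2 kcal/mol at B3LYP-D3(BJ)/def2-TZVP: a shift of +7.7 kcal/mol. In this class, with 473 steps counted, the median shift is +7.6 kcal/mol and eight of ten fall between +6.4 kcal/mol and +9.2 kcal/mol; this step, one of those counted, lies inside that span. As to a further step of the class, add 7.6 kcal/mol to its reaction energy at B3LYP-D3(BJ)/def2-SVP to estimate the one at B3LYP-D3(BJ)/def2-TZVP, with a margin of 1.6 kcal/mol, as far as that span reaches from the median; that margin is on the change of level alone. Worked on this step, -29.9 kcal/mol plus 7.6 kcal/mol makes -22.3 kcal/mol, where B3LYP-D3(BJ)/def2-TZVP gives -22.2 kcal/mol, 0.1 kcal/mol away, inside the margin. On the same geometries the more reliable ωB97M-V/def2-TZVP gives this step a reaction energy of -29.1 kcal/mol.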